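The question is which bonds among the labelled atoms change in `NN[C:2](=O)[C:9](=[O:3])[CH2:6]N>>[O+:3]#[C-:9].NN[C:2](=O)[CH2:6]N` and what barrier that step carries. A carbon-carbon bond forms, two carbon-carbon bonds break and a carbon-oxygen double bond becomes a triple bond: this pattern the step shares with the other members of its class, steps that start from one molecule, all from two public data sets, all recomputed at one level. Membership goes by the changing bonds and by which of them share an atom, not by what else the molecule bears; the largest member has 10 non-hydrogen atoms.

C6-C2 must be made, C6-C9 and C2-C9 must be broken, and C9-O3 rises to a triple bond. The reactant `N[CH2:6][C:9](=[O:3])[C:2](=O)NN` is an open chain of three carbons with C9 in the middle. C6 is a methylene carbon that bears an amino group. C9 is a ketone carbon, double-bonded to O3 and linked to C6 and C2. C2 is the carbonyl carbon of a hydrazide group: it bears its own doubly bonded oxygen and a nitrogen, and that nitrogen carries a second nitrogen, an amino group at the end of the chain. At the saddle point C2, C6 and C9 form a three-membered ring, and O3 lies outside it. C9 ends bonded to O3 alone, as carbon monoxide `[C-:9]#[O+:3]`, with a positive formal charge on O3 and a negative one on C9. In the other product, `N[CH2:6][C:2](=O)NN`, the new C6-C2 bond joins the methylene carbon directly to the hydrazide carbonyl carbon, which now bears C6 in the place of C9.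

B3LYP-D3(BJ)/def2-SVP, gas phase, for energies, geometries and harmonic frequencies alike; in this class one molecule passes through the saddle point, and both barriers count from the minimum at the reactant end of the path. The zero-point energy is the vibrational energy left at absolute zero; the saddle point's share less the starting point's is added to the electronic barrier. The electronic barrier of this step, 63.7 kcal/mol, becomes 61.0 kcal/mol with zero-point energy: the correction amounts to -2.7 kcal/mol. Counted over 36 of the class's steps, the correction has a median of -3.2 kcal/mol; the middle four fifths reach from -4.1 kcal/mol to -2.7 kcal/mol; the step told here lies at the upper end of that range. With 3.2 kcal/mol taken off, the electronic barrier met the barrier with zero-point energy within 0.9 kcal/mol in at least four of five counted steps; the same serves for a further step of the class. Here: 60.5 kcal/mol with the median correction, 61.0 kcal/mol by the calculation: 0.5 kcal/mol apart, inside the margin.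

How often such an estimate holds was counted on some computed cases of the class; for further cases it may hold less often.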